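Bonds to make and break, read from `C/[N:3]=[CH:6]/[CH:8]=[CH:7]\[O:4][C:9](=O)c1ccco1>>C[N:3](/[CH:6]=[CH:8]\[CH:7]=[O:4])[C:9](=O)c1ccco1`: N3-C9 is the new bond and O4-C9 is the one lost. The step drawn here, read from left to right, is a 1,5-shift of an acyl group from oxygen to nitrogen.

Left side, for my own reference: one open-chain molecule, with an imine at one end of its backbone and an enol ester at the other. The backbone runs N3, C6, C8, C7, O4, and its drawn double bonds are N3-C6 and C8-C7. The drawing has C6 and O4 cis across the C8-C7 double bond. N3 is the imine nitrogen and carries a methyl group. O4 is the single-bonded oxygen of the ester, bridging C7 and C9. C9 is the carbonyl carbon, and it carries a furan ring, attached at the ring carbon next to the ring oxygen.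

Right side: again one open-chain molecule, now a tertiary amide with an aldehyde at the far end of the chain. N3 is the amide nitrogen, and C9 is its carbonyl carbon. O4 is the aldehyde oxygen on C7. N3-C6 drops to a single bond, C6-C8 rises to a double bond, C8-C7 drops to a single bond, and C7-O4 rises to a double bond. The drawing has N3 and C7 cis across the C6-C8 double bond.

The class is one in which one molecule becomes another; geometries, harmonic frequencies and energies are all computed at B3LYP-D3(BJ)/def2-SVP in the gas phase; the two reaction energies told here are taken between the reactant and the product, each at its lowest located minimum, as the product side's energy less the reactant side's; each species counts as an ideal gas at 1 atm, 298.15 K. This step's reaction energy is -7.5 kcal/mol in electronic energy and -5.9 kcal/mol in free energy: a correction of +1.6 kcal/mol. By itself the entropy term is +0.9 kcal/mol: no molecule is gained or lost, so little free motion is traded for vibration or back; the remaining +0.7 kcal/mol of the correction comes from zero-point energy and thermal enthalpy. Over all 14,077 computed steps in which one molecule becomes another, whatever their class, none larger than 26 non-hydrogen atoms, the corrections centre on a median of 0.0 kcal/mol, with four in five between -1.7 kcal/mol and +2.8 kcal/mol; for any such step of a class not counted here the electronic reaction energy stands as the estimate; margin 2.8 kcal/mol. In this class by itself 156 steps are counted: a median correction of +1.4 kcal/mol, with four in five from +0.5 kcal/mol to +2.4 kcal/mol; this step's own correction lies inside that range. The class's rule gives a further step's reaction energy in free energy as its electronic reaction energy plus 1.4 kcal/mol, give or take 1.0 kcal/mol (how far that range reaches from its median); the two margins come from how far the corrections scatter; the error of the level itself is in neither. Worked on this step, the rule by the count of molecules keeps -7.5 kcal/mol; computed: -5.9 kcal/mol; 1.6 kcal/mol apart, inside the count's margin of 2.8 kcal/mol. The class's rule, worked likewise: -7.5 kcal/mol plus 1.4 kcal/mol gives -6.1 kcal/mol, 0.2 kcal/mol from the computed -5.9 kcal/mol, inside the class's margin of 1.0 kcal/mol; the nearer estimate is the class's.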